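The forecaster's first thought on seeing these structures went to the phenoxy oxygen: `[CH:8]#[N+:9][NH-:3].C[C:6](Oc1ccccc1)=[CH2:4]>>C[C@:6]1(Oc2ccccc2)[NH:3][N:9]=[CH:8][CH2:4]1`. As drawn, from left to right, this step is a 1,3-dipolar cycloaddition of a nitrile imine to an alkene. Partner A is `[CH:8]#[N+:9][NH-:3]`, which bears N3, C8 and N9, and partner B is `[CH2:4]=[C:6](C)Oc1ccccc1`, which bears C4 and C6. You can read the rest off the drawing. C4 is the methylene end of the double bond, and C6 carries a methyl group and the phenoxy group. In partner A, N9 sits between C8 and N3. Two bonds form, C8-C4 and N3-C6, and the five-membered ring of the product closes.

So what did that oxygen mean to the forecaster? The forecaster reasoned that it should donate into the double bond and build negative charge at C4. It reasoned that C6 would then be the more electrophilic end. The forecaster thought C8 the more nucleophilic end of partner A. It judged C4 to be the easier carbon to reach. It expected C8-C4 to be the shorter and more developed bond at the transition state. It expected N3-C6 to stay clearly longer, because N3 must reach a carbon bearing both a methyl and a phenoxy group.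

How high should the climb be? The forecaster judged partner A to be a highly reactive, energetic dipole with a small distortion penalty. It reasoned that partner B should not mismatch badly with this dipole. It expected the substituted carbon C6 to add some cost to the barrier.

And the look of the transition state? The forecaster expected a strongly exothermic step, since two sigma bonds form. It concluded that the partners should still be well apart at the transition state and that the double bonds should be only slightly distorted. That would make it an early transition state.

Now turn to the calculation. What stands at the top of the path? The optimised structure has a single imaginary frequency of 361i cm-1. The path has a single stage.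

Take the carbon-carbon contact next. The saddle point has C8-C4 measuring 2.17 Å at the transition state. The forecast of 2.15 Å for C8-C4 is 0.02 Å shorter than the calculated value and counts as a hit.

What about the contact between nitrogen and carbon? Here you find N3-C6 measuring 2.77 Å. The forecast of 2.45 Å for N3-C6 is 0.32 Å shorter than the calculated value.

You need a scale for these two distances. The finished ring has C8-C4 measuring 1.51 Å at the product end of the path and N3-C6 measuring 1.46 Å.

How far have the bonds come in electronic terms? For this question, bond orders are Wiberg bond orders in the IAO basis and charges are IAO charges, at B3LYP-D3(BJ)/def2-SVP. The two new bonds show a bond order of 0.31 for C8-C4 at the transition state and a bond order of 0.12 for N3-C6. The old frame of the partners shows a bond order of 2.03 for C8-N9, a bond order of 1.57 for C4-C6 and a bond order of 1.47 for N9-N3. Put that on a scale of progress: C8-C4 has covered 31% of the way to its product bond order, and N3-C6 has covered 11% of the way to its product bond order. On average the two forming bonds stand at 21% of their change in bond order. The blind forecast that the transition state would be early holds: this is an early transition state.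

And the sequence of the two bonds? Along the path N3-C6 lags behind C8-C4. Where does the motion at the saddle point sit? C8-C4 makes up 82% of the stretching of the two forming bonds in the imaginary mode, and N3-C6 makes up 18% of the stretching of the two forming bonds in the imaginary mode.

Which way does charge flow between the partners? Partner B has given up 0.12 e of charge at the transition state, and partner A has taken up 0.12 e of charge at the transition state. Which frontier pairing stands closer? The gap from the HOMO of partner A to the LUMO of partner B at B3LYP-D3(BJ)/def2-SVP, 6.1 eV, is larger than the gap from the HOMO of partner B to the LUMO of partner A at B3LYP-D3(BJ)/def2-SVP, 5.6 eV.

Now we come to the energies. Here the level is ωB97M-V/def2-TZVP//B3LYP-D3(BJ)/def2-SVP in the gas phase, energies are told in electronic energy with zero-point energy and a barrier is measured from the separated molecules, save where something else is named. What does it cost you to bend each partner into its shape at the saddle point? The electronic distortion energy of partner A at B3LYP-D3(BJ)/def2-SVP in the gas phase, 13.0 kcal/mol, is larger than that of partner B, 4.5 kcal/mol. Against that cost stands an electronic interaction energy of -13.3 kcal/mol between the two distorted partners at the transition state at B3LYP-D3(BJ)/def2-SVP in the gas phase.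

What separates the two ends of the step? You have a reaction energy of -62.7 kcal/mol at ωB97M-V/def2-TZVP//B3LYP-D3(BJ)/def2-SVP in the gas phase, in electronic energy with zero-point energy, between the separate, relaxed molecules of the two sides.

That leaves the height of the climb. One figure to note is a 4.3 kcal/mol barrier at B3LYP-D3(BJ)/def2-SVP in the gas phase, in electronic energy, above the separated molecules. The climb itself comes out as a 10.4 kcal/mol barrier at ωB97M-V/def2-TZVP//B3LYP-D3(BJ)/def2-SVP in the gas phase, in electronic energy with zero-point energy, above the separated molecules. The blind forecast of 10.5 kcal/mol for the barrier in electronic energy with zero-point energy above the separated molecules at ωB97M-V/def2-TZVP//B3LYP-D3(BJ)/def2-SVP in the gas phase lies 0.1 kcal/mol over the calculated value and counts as a hit.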